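Question: for `COCc1ccc[n:3]c1.C/C=C/[CH2:2][Br:7]>>C/C=C/[CH2:2][n+:3]1cccc(COC)c1.[Br-:7]`, which bonds change, in what order, where does the transition state lie and how high is the barrier?

N3 is the nitrogen of a six-membered ring and carries no substituent of its own. A methoxymethyl group stands on the ring carbon two ring bonds away from N3. C2 is a methylene carbon: it carries Br7 and is joined to a carbon-carbon double bond, whose far carbon bears a methyl group. On the right of the arrow, N3 carries a positive charge and is bonded to C2, and Br7 stands alone as bromide. So N3-C2 forms and C2-Br7 breaks.

As drawn, from left to right, this step is a Menshutkin-type alkylation of an azine at nitrogen by an alkyl halide.

From the structures one would expect N3 to attack C2 from the back side while the bromide leaves. The forecaster reasoned that the methoxymethyl group would leave the nitrogen lone pair about as available as in the parent pyridine. The forecaster thought that the neighbouring alkene would stabilise partial positive charge at C2 and lower the barrier. The forecaster argued that the polar surroundings should stabilise the developing charge separation. The forecaster expected one transition state and a single smooth stage, with bond formation and bond breaking coupled. The forecaster reasoned that a good leaving group and a neutral, softer nucleophile should make C2-Br7 change before N3-C2. The forecaster concluded that the transition state would be central.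

Now the path. What follows is electronic energy at B3LYP-D3(BJ)/ma-def2-SVP (with p functions on hydrogen) in a conductor-like polarizable continuum model of acetonitrile wherever nothing else is named, with each barrier counted from the complex of the two partners; the geometries were optimised in that medium too. The bond orders are of Wiberg's kind, in the IAO basis.

Where does the transition state lie? The transition state comes at 39% of the stretch of the path in which the bonds change. The bonds to look at are N3-C2 and C2-Br7: 39% into the stretch of the path in which the bonds change, the electronic energy at B3LYP-D3(BJ)/ma-def2-SVP (with p functions on hydrogen) in a conductor-like polarizable continuum model of acetonitrile stands at 7.1 kcal/mol above the complex of the two partners; N3-C2 is 2.41 Å long (bond order 0.18), C2-Br7 is 2.57 Å long (0.41). C2-Br7 is further along than N3-C2 at the transition state. The blind forecast that the transition state would be central does not hold: judged by how far the bond changes have come at the transition state, 37% on average (under 40% early, over 60% late), the transition state is early; the per cent of the stretch says where it lies on the way, which is another measure.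

How high is the barrier? The calculation yields a barrier in electronic energy above the complex of the two partners at ωB97M-V/def2-TZVP//B3LYP-D3(BJ)/ma-def2-SVP (with p functions on hydrogen) in a conductor-like polarizable continuum model of acetonitrile that comes to 13.9 kcal/mol. The path itself has a barrier in electronic energy above the complex of the two partners at B3LYP-D3(BJ)/ma-def2-SVP (with p functions on hydrogen) in a conductor-like polarizable continuum model of acetonitrile that comes to 7.1 kcal/mol. The blind forecast of 20.0 kcal/mol for the barrier in electronic energy above the complex of the two partners at B3LYP-D3(BJ)/ma-def2-SVP (with p functions on hydrogen) in a conductor-like polarizable continuum model of acetonitrile was 12.9 kcal/mol too high.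

Do N3-C2 and C2-Br7 change together or one after the other? The blind forecast that C2-Br7 would change before N3-C2 along the path holds: along the path C2-Br7 changes before N3-C2. C2-Br7 reaches half of its change at 36% of the stretch of the path in which the bonds change, and N3-C2 reaches half of its change at 66% of that stretch. As for the shape of the path, the blind forecast that the path would run in one stage holds: along the path the bonds change in one stage.

Then look again at N3-C2 and C2-Br7: 77% into the stretch of the path in which the bonds change, the electronic energy at B3LYP-D3(BJ)/ma-def2-SVP (with p functions on hydrogen) in a conductor-like polarizable continuum model of acetonitrile stands at 1.2 kcal/mol below the complex of the two partners; N3-C2 is 1.93 Å long (bond order 0.60), C2-Br7 is 3.01 Å long (0.08). The point at 77% of that stretch is not the path's end: its energy stands 23.9 kcal/mol above the minimum at the product end of the path. The step has a reaction energy in electronic energy between the minima at the two ends of the path at B3LYP-D3(BJ)/ma-def2-SVP (with p functions on hydrogen) in a conductor-like polarizable continuum model of acetonitrile that comes to -25.1 kcal/mol.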